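`C=[C:3](C#N)[CH2:4][O:6][C:1](N)=O`

Question: what barrier does this step have in two calculations on one set of geometries, and where does that barrier stand among the steps of its class? As drawn, the reactant carries a cyano group and a terminal methylene on C3, and an amino group and a carbonyl oxygen on C1: `C=[C:3](C#N)[CH2:4][O:6][C:1](N)=O>>[O:6]=[CH2:4].C=[C:3](C#N)[C:1](N)=O`. The steps of one class all share one pattern of changing bonds between the same elements; in this step a carbon-carbon bond forms, a carbon-carbon bond breaks, a carbon-oxygen bond breaks and a carbon-oxygen single bond becomes a double bond; the members are steps that start from one molecule, taken from two public data sets and computed anew. Membership goes by the changing bonds and by which of them share an atom, not by what else the molecule bears; the largest member has 10 non-hydrogen atoms. The reactant `C=[C:3](C#N)[CH2:4][O:6][C:1](N)=O` is a carbamate: O6 joins C1, the carbamate carbon, to C4, a methylene carbon that links O6 to the alkene carbon C3. The new bond is C1-C3, which forms between the carbamate carbon and the alkene carbon. Both C4-C3 and C1-O6 break, and C4-O6 rises to a double bond. C1, C3, C4 and O6 are the reacting atoms, and at the saddle point they form a ring of four atoms. The two products are formaldehyde, `[CH2:4]=[O:6]`, in which C4 bears O6 and two hydrogens, and an acrylamide, `C=[C:3](C#N)[C:1](N)=O`, in which the new C1-C3 bond puts the amide carbon directly on the alkene carbon that bears the cyano group. The geometries come from B3LYP-D3(BJ)/def2-SVP; the barriers, electronic energies in the gas phase, count from the minimum at the reactant end of the path. The barrier of this step: 93.4 kcal/mol at B3LYP-D3(BJ)/def2-SVP; 97.5 kcal/mol at ωB97M-V/def2-TZVP; the move, +4.1 kcal/mol. Eight of ten of the 107 steps of its class computed alike show a move between +0.7 kcal/mol and +5.0 kcal/mol, with a median of +3.0 kcal/mol: this step lies inside that span. Take the barrier at B3LYP-D3(BJ)/def2-SVP of a next step computed alike and add the median of its class; the barrier at ωB97M-V/def2-TZVP should lie within 2.3 kcal/mol of that: the sum lay that near in eight of ten or more of the steps counted. This step's own two misses: 4.1 kcal/mol with nothing added, 1.1 kcal/mol with the median added (96.4 kcal/mol against 97.5 kcal/mol); the second is within the allowance. This step is itself among the 107 steps counted.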